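All a forecaster could see here was the drawing: the structures and the bonds that change, with no figure of any kind from the calculation. The step as drawn is `C[C:5]1=[C:8](C2CCCC2)[CH2:4]C[CH2:1]1>>C[C:5]1=[CH:1]C[CH:4]=[C:8]1C1CCCC1.[H][H]`.

The step drawn here, read from left to right, is a loss of dihydrogen from a five-membered ring (a 1,4-elimination across the ring).

Reading the drawing the way one reads any scheme, the ring has five atoms. C5 bears the methyl group and C8 bears the cyclopentyl group, and these two carbons share the ring double bond. C1 and C4 flank that double bond, and one methylene carbon joins them at the far side of the ring. C1-H1 and H4-C4 break, and H4-H1 forms. In the drawn product C5-C1 and C4-C8 have risen to double bonds, and C8-C5 has dropped to a single bond.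

The forecaster argued that the gain in conjugation would fall short of paying for the two bonds lost to hydrogen. The step should therefore be strongly endothermic, and the transition state should lie late. It expected C1-H1 and H4-C4 to be stretched well past a normal length, with H4-H1 already largely formed. The forecaster guessed a distance for each of the two breaking bonds. The forecaster thought the cyclopentyl group on C8 might leave H4-C4 slightly longer than C1-H1. It reasoned that neither alkyl group could change the character of the step. The forecaster guessed a figure for the barrier as well.

Start with what a chemist reaches for first, the bonds that have to stretch. The calculation locates a saddle point with a single imaginary frequency of 1401i cm-1, and the path has a single stage. On the C4 side, the path opens with H4-C4 at 1.11 Å at the reactant end of the path and arrives at H4-C4 at 1.57 Å at the transition state. The forecast of 1.53 Å for H4-C4 proved 0.04 Å too short, which counts as a hit. The C1 side opens with C1-H1 at 1.11 Å at the reactant end of the path and arrives at C1-H1 at 1.57 Å at the transition state. The forecast of 1.50 Å for C1-H1 proved 0.07 Å too short, which counts as a hit. The departing pair has H4-H1 at 1.00 Å, and the free molecule has H4-H1 at 0.76 Å at the product end of the path.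

Distances tell only part of the story, so bond orders come next. The charges are IAO charges and the bond orders are of Wiberg's kind, in the IAO basis, at B3LYP-D3(BJ)/def2-SVP. Along the path C1-H1 and H4-C4 change together. The saddle point carries a bond order of 0.40 for H4-C4 at the transition state, a bond order of 0.40 for C1-H1 and a bond order of 0.48 for H4-H1. The ring carbons there show a bond order of 1.36 for C4-C8, a bond order of 1.37 for C5-C1 and a bond order of 1.43 for C8-C5. The departing hydrogens can be followed by charge: the path has H4 with a charge of 0.12 e at the reactant end of the path, and the saddle point has H4 with a charge of 0.00 e at the transition state.

How far have the bonds come by this point? H4-C4 has covered 57% of the way to its product bond order, and C1-H1 has covered 57% of the way to its product bond order. H4-H1 has covered 48% of the way to its product bond order. The three forming and breaking bonds have made 54% of their change in bond order on average. The saddle point also has a synchronicity of 0.94 at the transition state. The blind forecast that the transition state would be late does not hold: this is a central transition state.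

That leaves the energy, the figure that decides whether anyone would try this step. Here the level is ωB97M-V/def2-TZVP//B3LYP-D3(BJ)/def2-SVP in the gas phase, energies are told in electronic energy and a barrier is measured from the reactant at its lowest located minimum, save where something else is named. For the step as a whole, the calculation gives a reaction energy of 32.4 kcal/mol at ωB97M-V/def2-TZVP//B3LYP-D3(BJ)/def2-SVP in the gas phase, in electronic energy, between the separate, relaxed molecules of the two sides. Now the climb itself. On the geometries optimised at B3LYP-D3(BJ)/def2-SVP, the saddle point's and those of the minima on both sides, the barrier in electronic energy above the reactant at its lowest located minimum in the gas phase comes to 61.3 kcal/mol at B3LYP-D3(BJ)/def2-SVP, 64.1 kcal/mol at B3LYP-D3(BJ)/6-31G(d), 61.9 kcal/mol at PBE0-D3(BJ)/def2-SVP, 61.6 kcal/mol at PBE0-D3(BJ)/def2-TZVP and 65.2 kcal/mol at ωB97M-V/def2-TZVP. The blind forecast of 70.0 kcal/mol for the barrier in electronic energy above the reactant at its lowest located minimum at ωB97M-V/def2-TZVP//B3LYP-D3(BJ)/def2-SVP in the gas phase proved 4.8 kcal/mol too high.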